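Notes to self on this pair. Start with what hangs where. In `Clc1ccc([C:7]#[N+:9][S-:3])cc1` the para-chlorophenyl ring sits on C7, and C7 is joined to N9. N9 carries the formal positive charge and also S3, a bare sulfur at the far end with a formal negative charge. In `CO[CH:6]=[CH2:8]` the methoxy group sits on C6, and C8 is a plain methylene end with nothing on it. Each partner has two different ends: aryl-bearing carbon against sulfur, methoxy carbon against methylene.

C7 and S3 each need a carbon of the alkene, and that can happen in two ways. On the substituted carbon at sulfur path, C7-C8 forms and S3-C6 forms, written out as `Clc1ccc([C:7]#[N+:9][S-:3])cc1.CO[CH:6]=[CH2:8]>>CO[C@@H:6]1[S:3][N:9]=[C:7](c2ccc(Cl)cc2)[CH2:8]1`. That puts the methoxy carbon next to sulfur in `CO[C@H:6]1[CH2:8][C:7](c2ccc(Cl)cc2)=[N:9][S:3]1`. On the substituted carbon at carbon path, C7-C6 forms and S3-C8 forms, giving `CO[C@@H:6]1[CH2:8][S:3][N:9]=[C:7]1c1ccc(Cl)cc1`. There the methoxy carbon stands next to the carbon that carries the aryl ring. Either way the ring holds S3, N9, C7, C6 and C8, C7-N9 drops from a triple to a double bond, and C6-C8 drops to a single bond.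

The forecaster reasoned that the filled pi orbital of the alkene would have its largest lobe on C8. It thought that the empty pi orbital of the partner would be concentrated on C7. The forecaster argued that these two large lobes should pair up, and that sulfur would then reach the methoxy carbon. The forecaster thought that the rival pairing would mismatch the orbital coefficients. The forecaster expected that the substituted carbon at sulfur path would have the lower barrier, and it guessed the size of the gap.

What follows is electronic energy at ωB97M-V/def2-TZVP on geometries from B3LYP-D3(BJ)/def2-SVP in the gas phase wherever nothing else is named, with each barrier counted from the separated molecules. On the order of the two paths, the blind forecast that the substituted carbon at sulfur path would have the lower barrier holds: the barrier in electronic energy above the separated molecules at ωB97M-V/def2-TZVP//B3LYP-D3(BJ)/def2-SVP in the gas phase on the substituted carbon at sulfur path, 8.9 kcal/mol, is lower than that on the substituted carbon at carbon path, 12.8 kcal/mol. The blind forecast of 3.0 kcal/mol for the gap by which the substituted carbon at sulfur path would lie below the other, both barriers taken in electronic energy above the separated molecules at ωB97M-V/def2-TZVP//B3LYP-D3(BJ)/def2-SVP in the gas phase, came out 0.9 kcal/mol too small, which counts as a hit. In the calculation, the barrier in electronic energy above the separated molecules at ωB97M-V/def2-TZVP//B3LYP-D3(BJ)/def2-SVP in the gas phase of the substituted carbon at carbon path lies 3.9 kcal/mol above that of the substituted carbon at sulfur path. The substituted carbon at sulfur path is favoured over the substituted carbon at carbon path, of the paths computed.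

Now the transition states themselves. By bond order is meant the Wiberg bond order in the IAO basis, by charge the IAO charge, at B3LYP-D3(BJ)/def2-SVP. The transition state is early in both paths. How far have the forming bonds come? The mean share of their change in bond order that the two forming bonds have made at the transition state of the substituted carbon at sulfur path, 23%, is smaller than that at the transition state of the substituted carbon at carbon path, 32%. What about the balance between the two forming bonds? The synchronicity at the transition state of the substituted carbon at sulfur path, 0.76, is smaller than that at the transition state of the substituted carbon at carbon path, 0.95.

Next, the charges at the two saddle points, beginning with the alkene carbons. The substituted carbon at sulfur path shows C8 with a charge of -0.37 e at the transition state of the substituted carbon at sulfur path and C6 with a charge of 0.10 e. On the substituted carbon at carbon path, the methylene carbon and the methoxy carbon appear as C8 with a charge of -0.34 e at the transition state of the substituted carbon at carbon path and C6 with a charge of 0.04 e. For the aryl-bearing carbon the two structures show C7 with a charge of 0.11 e at the transition state of the substituted carbon at sulfur path and C7 with a charge of 0.09 e at the transition state of the substituted carbon at carbon path.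

The two products are worth a line as well: the reaction energy in electronic energy between the separate, relaxed molecules of the two sides at ωB97M-V/def2-TZVP//B3LYP-D3(BJ)/def2-SVP in the gas phase on the substituted carbon at carbon path, -48.2 kcal/mol, is higher than that on the substituted carbon at sulfur path, -51.2 kcal/mol. One more pair of barriers belongs in these notes: the barrier in electronic energy above the separated molecules at B3LYP-D3(BJ)/def2-SVP in the gas phase on the substituted carbon at sulfur path, 3.6 kcal/mol, is lower than that on the substituted carbon at carbon path, 7.8 kcal/mol.

Last comes sulfur. The charge on S3 at the transition state of the substituted carbon at carbon path, 0.05 e, is more positive than that at the transition state of the substituted carbon at sulfur path, -0.06 e. Does the charge on S3 at the transition state go along with the barrier here?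

In this pair the lower barrier in electronic energy above the separated molecules at ωB97M-V/def2-TZVP//B3LYP-D3(BJ)/def2-SVP in the gas phase goes with the more negative charge on S3 at the transition state.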